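`c1ccc([N+:8](=[CH2:5])[O-:7])cc1.CS[C:6]#[C:9]C`

Start with what sits where. C5 is a methylene end on N8, and N8 also carries O7 and a phenyl group. In the alkyne, C6 carries a methylthio group and C9 a methyl group, with a triple bond between them. The step as drawn: `c1ccc([N+:8](=[CH2:5])[O-:7])cc1.CS[C:6]#[C:9]C>>CS[C:6]1=[C:9](C)[CH2:5][N:8](c2ccccc2)[O:7]1`.

The step drawn here, read from left to right, is a 1,3-dipolar cycloaddition of a nitrone to an alkyne.

Reading the drawing: C5-C9 forms and O7-C6 forms. C5-N8 drops to a single bond. C6 and C9 stay joined by a double bond in the product, and N8 keeps its phenyl group. The product has a ring of five atoms.

How hard should this be? The forecaster reasoned that the alkyne would react sluggishly because it carried two donor substituents and no acceptor. The forecaster thought the phenyl group on nitrogen would stabilise the nitrone slightly. Both effects should push the barrier up. For the overall energy, the forecaster pictured a triple bond and the nitrone pi system traded for two new single bonds and a ring double bond. The forecaster expected a strongly exothermic step because the alkyne pi bond was weak against the bonds formed. It thought the weak nitrogen-oxygen single bond would trim that gain.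

Now the energies: here the level is ωB97M-V/def2-TZVP//B3LYP-D3(BJ)/def2-SVP in the gas phase, energies are told in electronic energy and a barrier is measured from the separated molecules, save where something else is named. The bare climb comes out as an 11.0 kcal/mol barrier in electronic energy above the separated molecules at ωB97M-V/def2-TZVP//B3LYP-D3(BJ)/def2-SVP in the gas phase. The blind forecast of 21.0 kcal/mol for the barrier in electronic energy above the separated molecules at ωB97M-V/def2-TZVP//B3LYP-D3(BJ)/def2-SVP in the gas phase proved 10.0 kcal/mol too high.

Next, walk up the kinds of energy for this same saddle point. Zero-point motion brings a 12.2 kcal/mol barrier in electronic energy with zero-point energy above the separated molecules at ωB97M-V/def2-TZVP//B3LYP-D3(BJ)/def2-SVP in the gas phase. Thermal terms then bring an 11.7 kcal/mol barrier in enthalpy above the separated molecules at ωB97M-V/def2-TZVP//B3LYP-D3(BJ)/def2-SVP in the gas phase.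

The free energy of activation is the free-energy gap between the transition state and the starting point, the quantity a rate constant depends on.

The harmonic treatment gives a 25.3 kcal/mol barrier in free energy (harmonic, 1 atm) above the separated molecules at ωB97M-V/def2-TZVP//B3LYP-D3(BJ)/def2-SVP in the gas phase. Handling the low modes separately gives a 26.1 kcal/mol barrier in free energy (low modes after Grimme, 1 atm) above the separated molecules at ωB97M-V/def2-TZVP//B3LYP-D3(BJ)/def2-SVP in the gas phase. Changing the standard state turns the harmonic value into a 23.4 kcal/mol barrier in free energy (harmonic, 1 M) above the separated molecules at ωB97M-V/def2-TZVP//B3LYP-D3(BJ)/def2-SVP in the gas phase. The same change turns the low-mode value into a 24.2 kcal/mol barrier in free energy (low modes after Grimme, 1 M) above the separated molecules at ωB97M-V/def2-TZVP//B3LYP-D3(BJ)/def2-SVP in the gas phase.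

Where does the count start? So far it starts from the two molecules apart. The other zero gives an 18.3 kcal/mol barrier in electronic energy above the complex of the two partners at ωB97M-V/def2-TZVP//B3LYP-D3(BJ)/def2-SVP in the gas phase. The free-energy version from the same zero is a 21.4 kcal/mol barrier in free energy (harmonic, 1 M) above the complex of the two partners at ωB97M-V/def2-TZVP//B3LYP-D3(BJ)/def2-SVP in the gas phase. Counted from the complex of the two partners the barrier in electronic energy at B3LYP-D3(BJ)/def2-SVP in the gas phase is 10.1 kcal/mol higher than counted from the separated molecules. One caution: in a basis of this size each partner borrows the other's basis functions once the two are close, which lowers the complex and the transition state by a few kcal/mol against the separated molecules (basis-set superposition).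

Last, where the step leads. The step has a reaction energy that comes to -45.0 kcal/mol in electronic energy between the minima at the two ends of the path at ωB97M-V/def2-TZVP//B3LYP-D3(BJ)/def2-SVP in the gas phase. The geometry method gives a reaction energy that comes to -42.9 kcal/mol in electronic energy between the minima at the two ends of the path at B3LYP-D3(BJ)/def2-SVP in the gas phase. The separated sides give a reaction energy that comes to -53.3 kcal/mol in electronic energy between the separate, relaxed molecules of the two sides at ωB97M-V/def2-TZVP//B3LYP-D3(BJ)/def2-SVP in the gas phase. The blind forecast of -38.0 kcal/mol for the reaction energy in electronic energy between the separate, relaxed molecules of the two sides at ωB97M-V/def2-TZVP//B3LYP-D3(BJ)/def2-SVP in the gas phase proved 15.3 kcal/mol too high.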